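`[CoH:5]<-1(<-[C-]#[O+])(<-[CH:4](=[CH2:1]1)C[C@@]1(O[C@@H](n2c([nH]c(cc2)=O)=O)[C@@H]([C@@H]1O)O)CO)(<-[C-:2]#[O+])<-[C-]#[O+]`

Around cobalt Co5 we find a hydride H5 and the alkene C1-C4 held side-on, and at C4 a short link leads to the furanose ring of a uridine nucleoside, which carries a uracil, hydroxyl groups and a hydroxymethyl group. Here is the step on our board: `[CoH:5]<-1(<-[C-]#[O+])(<-[CH:4](=[CH2:1]1)C[C@@]1(O[C@@H](n2c([nH]c(cc2)=O)=O)[C@@H]([C@@H]1O)O)CO)(<-[C-:2]#[O+])<-[C-]#[O+]>>[Co:5]([CH2:1][CH2:4]C[C@]1(CO)O[C@H]([C@H](O)[C@@H]1O)n1c([nH]c(cc1)=O)=O)(<-[C-]#[O+])(<-[C-]#[O+])<-[C-:2]#[O+]`

The ligands of Co5 at the start include three carbon monoxide ligands. In kind, the step is an insertion of an alkene into a cobalt-hydrogen bond that gives the linear alkyl. C4-H5 forms, and Co5-H5 and Co5-C4 pass into an agostic contact. The origin of the coordinates and energies is a neural network potential, OrbMol v2; OrbMol v2 was fitted to ωB97M-V/def2-TZVPD, and a small network taught at that level on like steps corrected geometries and energies alike. At the start the alkene is already lined up with the bond from Co5 to H5, and on Co5, C2 starts opposite H5, and at the end it stands beside H5.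

The forecaster was given the structures, the type of step, the method and a remark on the start, but no number. The forecaster began from a full electron count on the metal and judged that insertion gave up the donation of the alkene, leaving an electron-poor alkyl with an open site, a price partly repaid by the new bonds at C4 and C1. It reasoned that the carbonyl through C2, a strong acceptor across the metal, loosened the bond to H5, and it expected little reorganisation from such a soft, mobile hydride, hence a small barrier. It judged that C4, bearing the alkyl substituent, paid a mild cost in taking the hydrogen, while the unhindered C1 kept the metal clear of the sugar-bearing chain. It treated the nucleoside as mainly a spectator, yet reasoned that an oxygen or a hydroxyl group could reach the vacated site, or that a beta hydrogen could lean in as a weak agostic contact. It expected such contacts to make the step moderately downhill, with the open-site penalty offsetting much of the gain from the new bonds. From a low barrier and an exothermic step it inferred an early saddle point, with H5 still near cobalt and still far from C4.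

Now we write the calculated profile on the board. Gas-phase electronic energy is meant, counted from the starting form. Climbing from there, we find a barrier that comes to 2.1 kcal/mol. The barrier is that of one initial conformer. The end lies 6.2 kcal/mol below the start. We set the forecast beside these energies: the forecast of 5.0 kcal/mol for the barrier came out 2.9 kcal/mol too high, and on the end minus the start the forecaster named -8.0 kcal/mol, which is 1.8 kcal/mol too low.

How far has the hydrogen travelled at the transition state? C4-H5 is 1.64 Å at the saddle and 1.17 Å at the end, and for C4-H5 at the transition state the guess was 1.72 Å, 0.08 Å too long. Co5-H5 is 1.48 Å at the start, 1.50 Å in the transition state and 1.74 Å at the end, and for Co5-H5 in the transition state the guess came to 1.52 Å, 0.02 Å too long. What does the metal do with the receiving carbon meanwhile? Co5-C4 comes to 2.15 Å in the transition structure, against 2.24 Å at the start and 2.23 Å at the end. We follow the rest of the old alkene next. At the saddle point Co5-C1 is 2.08 Å, at the end 1.96 Å, and C4-C1 runs from 1.36 Å through 1.40 Å in the transition structure to 1.50 Å. We sketch the geometry of the moving atoms as well. The angle C1-Co5-H5 measures 88° at the saddle point, and the angle Co5-H5-C4 measures 86° at the saddle. At the end H5 and C4 are held by Co5 in an agostic contact that is not drawn.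

We end with the fine print on our board. The complex was computed as a singlet throughout. Zero-point energy is missing from the electronic energies, and a hydrogen moves in this step. In one direction, forward or back, the barrier is near the method's error. Forms with the ligands rearranged were not computed, and no other reactive group of the molecule was examined. The earlier and later steps of the cycle were not computed. The drawing fixed which carbon ends on cobalt, and the calculation did not choose it.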